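The reaction as drawn is `C[C:7](=O)[O:8]/[C:9](C)=[C:2](/C1CC1)[C:3](C(F)(F)F)=[O:6]>>C[C:7](=O)[O:6]/[C:3](C(F)(F)F)=[C:2](/C1CC1)[C:9](C)=[O:8]`.

On the left, an acetyl group with its carbonyl carbon C7 sits on O8. O8 stands on C9, which also carries a methyl group and is doubly bound to C2. C2 carries a cyclopropyl ring and is joined to C3, and C3 holds a trifluoromethyl group and the carbonyl oxygen O6. On the right, the acetyl group sits on O6, while the methyl group, the cyclopropyl ring and the trifluoromethyl group stay on their carbons.

Which bonds must change? O6-C7 forms and O8-C7 breaks. C3-C2 rises to a double bond and C9-O8 rises to a double bond. O6-C3 drops to a single bond and C2-C9 drops to a single bond. The atoms O8, C9, C2, C3 and O6 lie along one chain, and C7 is bound to one end of it on the left and to the other end on the right.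

As drawn, from left to right, this step is a 1,5-shift of an acyl group between the two oxygens of an enol ester of a 1,3-dicarbonyl compound.

The drawing leaves the energy open. How high is the saddle point between these structures? To answer in numbers, what follows is electronic energy at ωB97M-V/def2-TZVP on geometries from B3LYP-D3(BJ)/def2-SVP in the gas phase wherever nothing else is named, with each barrier counted from the reactant at its lowest located minimum. The calculation gives this step a barrier of 15.5 kcal/mol in electronic energy above the reactant at its lowest located minimum at ωB97M-V/def2-TZVP//B3LYP-D3(BJ)/def2-SVP in the gas phase.

From which point can that climb be counted? One molecule enters this step, and the path has a minimum of its own at its reactant end. Counted from that point, the step has a barrier of 15.5 kcal/mol in electronic energy above the minimum at the reactant end of the path at ωB97M-V/def2-TZVP//B3LYP-D3(BJ)/def2-SVP in the gas phase.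

What do other levels make of the same saddle point? On the geometries optimised at B3LYP-D3(BJ)/def2-SVP, the saddle point's and those of the minima on both sides, the barrier in electronic energy above the reactant at its lowest located minimum in the gas phase comes to 13.1 kcal/mol at B3LYP-D3(BJ)/def2-SVP, 13.4 kcal/mol at B3LYP-D3(BJ)/def2-TZVP, 13.1 kcal/mol at PBE0-D3(BJ)/def2-TZVP, 16.2 kcal/mol at ωB97X-D/def2-TZVP and 15.5 kcal/mol at ωB97M-V/def2-TZVP.

How does each compare with the level of the geometry? In the first comparison, in electronic energy in the gas phase, the change from B3LYP-D3(BJ)/def2-SVP to B3LYP-D3(BJ)/def2-TZVP//B3LYP-D3(BJ)/def2-SVP moves the barrier, counted from the reactant at its lowest located minimum, by 0.3 kcal/mol, which counts as about the same. In the second, in electronic energy in the gas phase, the change from B3LYP-D3(BJ)/def2-SVP to PBE0-D3(BJ)/def2-TZVP//B3LYP-D3(BJ)/def2-SVP moves the barrier, counted from the reactant at its lowest located minimum, by 0.0 kcal/mol, which counts as about the same. In the third, in electronic energy in the gas phase, the change from B3LYP-D3(BJ)/def2-SVP to ωB97X-D/def2-TZVP//B3LYP-D3(BJ)/def2-SVP raises the barrier, counted from the reactant at its lowest located minimum, by 3.1 kcal/mol.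

What happens to the barrier once a continuum surrounds the same structures? For the first solvent, going from the gas phase to a conductor-like polarizable continuum model of acetonitrile at B3LYP-D3(BJ)/def2-SVP, in electronic energy, moves the barrier, counted from the reactant at its lowest located minimum, by 0.2 kcal/mol, which counts as about the same, and going from the gas phase to the SMD (solvation model based on density) continuum model of acetonitrile at B3LYP-D3(BJ)/def2-SVP, in electronic energy, moves the barrier, counted from the reactant at its lowest located minimum, by 0.2 kcal/mol, which counts as about the same. For the second solvent, going from the gas phase to a conductor-like polarizable continuum model of toluene at B3LYP-D3(BJ)/def2-SVP, in electronic energy, moves the barrier, counted from the reactant at its lowest located minimum, by 0.1 kcal/mol, which counts as about the same, and going from the gas phase to the SMD (solvation model based on density) continuum model of toluene at B3LYP-D3(BJ)/def2-SVP, in electronic energy, moves the barrier, counted from the reactant at its lowest located minimum, by 0.2 kcal/mol, which counts as about the same.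

Where does the step lead?

The path shows a 0.8 kcal/mol reaction energy in electronic energy between the minima at the two ends of the path at B3LYP-D3(BJ)/def2-SVP in the gas phase.

The step has a 0.9 kcal/mol reaction energy in electronic energy between the minima at the two ends of the path at ωB97M-V/def2-TZVP//B3LYP-D3(BJ)/def2-SVP in the gas phase.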